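The bonds to be broken in `C[N:2]1[C:4](=[O:5])[C:3](=O)[C:6](Cl)=[C:8]1c1ccccc1F>>C/[N:2]=[C:8](\c1ccccc1F)[C:6](Cl)=[C:3]=O.[C-:4]#[O+:5]` are N2-C4 and C4-C3; the drawing joins no atoms that were apart. The left side is one molecule, the right side two. As drawn, from left to right, this step is a loss of carbon monoxide from a pyrrole-2,3-dione to an imidoylketene.

The reactant is built on a five-membered ring that holds one nitrogen and four carbons. N2 bears a methyl group and is bonded within the ring to C4 and C8. C4 carries O5 as a carbonyl oxygen and is bonded to C3, which carries a carbonyl oxygen of its own, so the ring has two adjacent carbonyl carbons. C3 is bonded to C6, which bears a chlorine atom and is joined to C8 by the ring's one carbon-carbon double bond. C8 bears an ortho-fluorophenyl group and closes the ring to N2.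

C4 is the atom that the two breaking bonds share. Its neighbours in the reactant are N2, C3 and O5, and O5 is the one it keeps, as carbon monoxide. C4-O5 is drawn double in the reactant and triple in the small product, with a formal negative charge on C4 and a formal positive charge on O5.

With N2-C4 and C4-C3 gone, the ring is open, and what remains is a chain that runs from the methyl group through N2, C8 and C6 to C3. In that chain C6-C8 drops to a single bond. N2-C8 rises to a double bond, which makes N2 an imine nitrogen and C8 an imine carbon. C3-C6 rises to a double bond, and C3 stays double-bonded to its oxygen, which gives the ketene end of the chain.

Counted by neighbours, N2 goes from three to two, C3 from three to two and C4 from three to one, while C6 and C8 keep three each. The methyl group stays on N2, the chlorine atom on C6 and the ortho-fluorophenyl group on C8. The chlorine atom therefore stands next to the ketene carbon C3 in the product, and the ortho-fluorophenyl group stands on the carbon of the imine.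

How far a bond has come means the share that it has made of its change in Wiberg bond order between the path's two ends; energies are electronic, at B3LYP-D3(BJ)/def2-SVP, in the gas phase, counted from the minimum at the reactant end of the path. 50.2 kcal/mol up to the saddle point, +42.6 kcal/mol from end to end of the path. The saddle point has N2-C4 at 2.16 Å (bond order 0.27) and C4-C3 at 2.31 Å (bond order 0.21). 77%: so far, on the mean, the two breaking bonds have come at the saddle point; over 227 steps of the class, computed alike, the median is 74%, and the middle eight tenths run from 71% to 77%: this step lies at the upper edge of that span, within a point of its end. Of these steps the half with a reaction energy of +38.0 kcal/mol or under has its saddle points at a median of 73%, the other half at 76%: in this class the bonds have come less far at the saddle points of the less uphill steps; this step is of the more uphill half. Beside two other classes computed alike, from the most downhill on, each with its median reaction energy and the median of how far the bonds have come at its saddle points: 58 steps of the kind a 1,3-dipolar cycloaddition of an azomethine imine to an alkyne: -58.4 kcal/mol, 24%; 79 steps of the kind a gas-phase addition of the O-H bond of a single water or alcohol molecule across a carbonyl oxide: -31.0 kcal/mol, 27%; this step's own class, 227 steps: +38.0 kcal/mol, 74%. A next step of this step's class has 3 points to allow for around the class's median: eight of ten or more of its steps keep within that; less far the less uphill that next step is. With the geometries unchanged, a better level, ωB97M-V/def2-TZVP, gives this step a reaction energy of +33.8 kcal/mol. At ωB97M-V/def2-TZVP the median reaction energy for this step's class would be about +29 kcal/mol in place of +38.0 kcal/mol.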